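Notes to self. Ring of the reacting atoms, to keep in view: at the saddle point of `CC(=O)/[CH:8]=[N+:2](/C)[O-:6].CC(=O)N[C:3](C)=[CH2:9]>>CC(=O)N[C@:3]1(C)[O:6][N:2](C)[C@H:8](C(C)=O)[CH2:9]1`, C8, N2, O6, C3 and C9 form a ring of five atoms. As drawn, from left to right, this step is a 1,3-dipolar cycloaddition of a nitrone to an alkene.

Reading the drawing: C8 carries the acetyl group and is double-bonded to N2, which holds the plus charge and a methyl group, and O6 holds the minus charge. C3 carries a methyl group and the amide nitrogen, and C9 is the methylene end. Two bonds form, C8-C9 and O6-C3. C8-N2 drops to a single bond, and so does C9-C3. The product holds a five-membered ring of O6, N2, C8, C9 and C3.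

The saddle point and the minima on both sides were optimised at B3LYP-D3(BJ)/def2-SVP in the gas phase, and the calculation has the saddle point endo, with the carbonyl of the acetyl group on C8 s-cis to the C8-N2 bond. Every other level here is a single point on those structures. What I want written down: how high is the barrier at each level? How far apart do the minima at the two ends lie? And how large is each shift against the geometry's own level?

Convention for these notes: unless the sentence names something else, read every energy as electronic energy at B3LYP-D3(BJ)/def2-SVP in the gas phase and every barrier as measured from the complex of the two partners. The reference for everything below is an 18.9 kcal/mol barrier at B3LYP-D3(BJ)/def2-SVP in the gas phase, in electronic energy, above the complex of the two partners. Change the basis set alone and the calculation has an 18.4 kcal/mol barrier at B3LYP-D3(BJ)/6-31G(d)//B3LYP-D3(BJ)/def2-SVP in the gas phase, in electronic energy, above the complex of the two partners. The geometry's basis set with another method brings a 17.2 kcal/mol barrier at PBE0-D3(BJ)/def2-SVP//B3LYP-D3(BJ)/def2-SVP in the gas phase, in electronic energy, above the complex of the two partners. A change of both method and basis set yields a 20.2 kcal/mol barrier at M06-2X/6-311+G(d,p)//B3LYP-D3(BJ)/def2-SVP in the gas phase, in electronic energy, above the complex of the two partners. A further method appears with two basis sets, the one of the geometry giving a 20.8 kcal/mol barrier at ωB97X-D/def2-SVP//B3LYP-D3(BJ)/def2-SVP in the gas phase, in electronic energy, above the complex of the two partners. With the other basis set, the saddle point stands at a 21.8 kcal/mol barrier at ωB97X-D/6-311+G(d,p)//B3LYP-D3(BJ)/def2-SVP in the gas phase, in electronic energy, above the complex of the two partners.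

Now the two ends of the path, in the same order. The reference here is a reaction energy of -18.4 kcal/mol at B3LYP-D3(BJ)/def2-SVP in the gas phase, in electronic energy, between the minima at the two ends of the path. Next comes a reaction energy of -20.5 kcal/mol at B3LYP-D3(BJ)/6-31G(d)//B3LYP-D3(BJ)/def2-SVP in the gas phase, in electronic energy, between the minima at the two ends of the path. The second method brings a reaction energy of -26.4 kcal/mol at PBE0-D3(BJ)/def2-SVP//B3LYP-D3(BJ)/def2-SVP in the gas phase, in electronic energy, between the minima at the two ends of the path. The third has a reaction energy of -27.9 kcal/mol at M06-2X/6-311+G(d,p)//B3LYP-D3(BJ)/def2-SVP in the gas phase, in electronic energy, between the minima at the two ends of the path. The pair that closes the order starts with a reaction energy of -27.1 kcal/mol at ωB97X-D/def2-SVP//B3LYP-D3(BJ)/def2-SVP in the gas phase, in electronic energy, between the minima at the two ends of the path. Its partner has a reaction energy of -25.1 kcal/mol at ωB97X-D/6-311+G(d,p)//B3LYP-D3(BJ)/def2-SVP in the gas phase, in electronic energy, between the minima at the two ends of the path.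

Back to the saddle point, for the shifts, level by level. Taking the basis-set swap, set against B3LYP-D3(BJ)/def2-SVP, B3LYP-D3(BJ)/6-31G(d)//B3LYP-D3(BJ)/def2-SVP moves the barrier, counted from the complex of the two partners, by 0.5 kcal/mol: the two values count as about the same; both barriers are in electronic energy in the gas phase. Next in the order, set against B3LYP-D3(BJ)/def2-SVP, PBE0-D3(BJ)/def2-SVP//B3LYP-D3(BJ)/def2-SVP lowers the barrier, counted from the complex of the two partners, by 1.7 kcal/mol; both barriers are in electronic energy in the gas phase. In third place, set against B3LYP-D3(BJ)/def2-SVP, M06-2X/6-311+G(d,p)//B3LYP-D3(BJ)/def2-SVP raises the barrier, counted from the complex of the two partners, by 1.3 kcal/mol; both barriers are in electronic energy in the gas phase. For the pair, set against B3LYP-D3(BJ)/def2-SVP, ωB97X-D/def2-SVP//B3LYP-D3(BJ)/def2-SVP raises the barrier, counted from the complex of the two partners, by 1.9 kcal/mol; both barriers are in electronic energy in the gas phase. And for its partner, set against B3LYP-D3(BJ)/def2-SVP, ωB97X-D/6-311+G(d,p)//B3LYP-D3(BJ)/def2-SVP raises the barrier, counted from the complex of the two partners, by 2.9 kcal/mol; both barriers are in electronic energy in the gas phase. Endo and exo go by the alkene's methyl group here, and not by its amide group.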